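I start from the drawing: `Fc1cccc([C:9]#[CH:4])c1.C[B:8](Cl)[Cl:6]>>C[B:8](Cl)/[CH:4]=[C:9](/c1cccc(F)c1)[Cl:6]`. C4 is the end of the triple bond and carries one hydrogen. C9 is the inner alkyne carbon and carries the benzene ring with its fluorine. B8 carries a methyl group and two chlorines, and one of those chlorines is Cl6. Now I count the changes. C4-B8 forms. C9-Cl6 forms. B8-Cl6 breaks. That makes two bonds that form and one that breaks. C4 and C9 stay joined, by a double bond in the product. Boron keeps its methyl group and its other chlorine. As drawn, from left to right, this step is a haloboration of an alkyne, boron and the halogen adding to one side over four centres.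

I have one set of structures to work with. The saddle point and the minima on both sides were optimised at B3LYP-D3(BJ)/def2-SVP. Every other level here is a single point on those geometries. What is open? How high does the saddle point stand above the starting molecules? What is the reaction energy? What does each other level give for these two quantities, and how far does each value lie from the one at the level of the geometry?

Unless something else is named, an energy here is an electronic energy at B3LYP-D3(BJ)/def2-SVP in the gas phase and a barrier is counted from the separated molecules. I take the geometry's own level now. The calculation finds a 10.2 kcal/mol barrier at B3LYP-D3(BJ)/def2-SVP in the gas phase, in electronic energy, above the separated molecules. The step ends with a reaction energy of -19.5 kcal/mol at B3LYP-D3(BJ)/def2-SVP in the gas phase, in electronic energy, between the separate, relaxed molecules of the two sides.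

Now I keep these geometries and change the level. The structures stay as they are, and only the energies are new. I begin with PBE0-D3(BJ)/def2-SVP. What does the saddle point cost here? It comes out with a 7.7 kcal/mol barrier at PBE0-D3(BJ)/def2-SVP//B3LYP-D3(BJ)/def2-SVP in the gas phase, in electronic energy, above the separated molecules. The two sides of the step are separated by a reaction energy of -22.8 kcal/mol at PBE0-D3(BJ)/def2-SVP//B3LYP-D3(BJ)/def2-SVP in the gas phase, in electronic energy, between the separate, relaxed molecules of the two sides. I write down the shift at once: going from B3LYP-D3(BJ)/def2-SVP to PBE0-D3(BJ)/def2-SVP//B3LYP-D3(BJ)/def2-SVP, in electronic energy in the gas phase, lowers the barrier, counted from the separated molecules, by 2.5 kcal/mol.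

Next I change the basis set and leave the rest alone, which brings me to PBE0-D3(BJ)/def2-TZVP. The saddle point now stands at a 9.9 kcal/mol barrier at PBE0-D3(BJ)/def2-TZVP//B3LYP-D3(BJ)/def2-SVP in the gas phase, in electronic energy, above the separated molecules. For the two sides I note a reaction energy of -20.6 kcal/mol at PBE0-D3(BJ)/def2-TZVP//B3LYP-D3(BJ)/def2-SVP in the gas phase, in electronic energy, between the separate, relaxed molecules of the two sides. Going from B3LYP-D3(BJ)/def2-SVP to PBE0-D3(BJ)/def2-TZVP//B3LYP-D3(BJ)/def2-SVP, in electronic energy in the gas phase, moves the barrier, counted from the separated molecules, by 0.3 kcal/mol: the two values count as about the same.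

Two more levels remain, each with a functional of its own. I take ωB97M-V/def2-TZVP now. Here I get a 14.6 kcal/mol barrier at ωB97M-V/def2-TZVP//B3LYP-D3(BJ)/def2-SVP in the gas phase, in electronic energy, above the separated molecules. The step closes with a reaction energy of -15.8 kcal/mol at ωB97M-V/def2-TZVP//B3LYP-D3(BJ)/def2-SVP in the gas phase, in electronic energy, between the separate, relaxed molecules of the two sides. Going from B3LYP-D3(BJ)/def2-SVP to ωB97M-V/def2-TZVP//B3LYP-D3(BJ)/def2-SVP, in electronic energy in the gas phase, raises the barrier, counted from the separated molecules, by 4.4 kcal/mol.

One level is left, ωB97X-D/def2-TZVP. What stands at the saddle point this time? I read off a 16.0 kcal/mol barrier at ωB97X-D/def2-TZVP//B3LYP-D3(BJ)/def2-SVP in the gas phase, in electronic energy, above the separated molecules. The two sides come with a reaction energy of -16.0 kcal/mol at ωB97X-D/def2-TZVP//B3LYP-D3(BJ)/def2-SVP in the gas phase, in electronic energy, between the separate, relaxed molecules of the two sides. Going from B3LYP-D3(BJ)/def2-SVP to ωB97X-D/def2-TZVP//B3LYP-D3(BJ)/def2-SVP, in electronic energy in the gas phase, raises the barrier, counted from the separated molecules, by 5.8 kcal/mol.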